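Let us start with what the forecaster had on the desk: the two structures, the bonds that change, the level, the medium and the question. It had no number from the calculation, so no energy, no distance and no charge. You are in the same position now, so take the step as drawn: `C[C:2](=O)[O:5]/[CH:3]=[N:9]/c1cccc([N+](=O)[O-])c1>>C[C:2](=O)[N:9](c1cccc([N+](=O)[O-])c1)[CH:3]=[O:5]`. As drawn, from left to right, this step is a Mumm rearrangement.

Read the left side with me. C2 is the acetyl carbon, and it is bonded to O5. O5 is bonded to C3, and C3 carries a double bond to N9. N9 bears an aryl ring with a nitro group in the meta position. On the right side C2 is bonded to N9, and C3 now carries a double bond to O5, which makes a formyl group. So N9-C2 forms and O5-C2 breaks. In the drawing, C3-O5 rises to a double bond and C3-N9 drops to a single bond.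

What can you reason from the drawings alone? The forecaster pictured C2 bridging O5 and N9 in a tight ring through C2, O5, C3 and N9. It reasoned that N9 would add into the acetyl carbonyl and that the O5-C2 bond would loosen in concert.

What would that cost? The forecaster reasoned that so tight a ring would raise the barrier. It thought the nitro group would reduce the nucleophilicity of N9 and that this would raise the barrier further. Against that, it reasoned that the nucleophile would already be held close within the one molecule. It also argued that the electron-poor oxygen leaving group would activate C2. The forecaster concluded with a single figure for the barrier.

And the two changing bonds at the saddle point? The forecaster expected both to be long and comparable in so tight a ring. It expected N9-C2 to be somewhat longer than O5-C2 because carbon-nitrogen bonds should be intrinsically longer and the nitrogen should be a weak nucleophile.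

Where on the path should the saddle point lie? The product should lie below the reactant because nitrogen would donate into two carbonyl groups. The forecaster judged that this gain balanced against the tight ring would put the transition state in the centre.

Now leave the drawings and turn to the computed structures. The level is ωB97M-V/def2-TZVP//B3LYP-D3(BJ)/def2-SVP in the gas phase and the energies are given in electronic energy, unless something else is named; a barrier is counted from the reactant at its lowest located minimum. How high is the climb? The calculation arrives at a 25.0 kcal/mol barrier in electronic energy above the reactant at its lowest located minimum at ωB97M-V/def2-TZVP//B3LYP-D3(BJ)/def2-SVP in the gas phase. The blind forecast of 30.0 kcal/mol for the barrier in electronic energy above the reactant at its lowest located minimum at ωB97M-V/def2-TZVP//B3LYP-D3(BJ)/def2-SVP in the gas phase came out 5.0 kcal/mol too high. The step as a whole has a reaction energy in electronic energy between the separate, relaxed molecules of the two sides at ωB97M-V/def2-TZVP//B3LYP-D3(BJ)/def2-SVP in the gas phase that comes to -10.7 kcal/mol.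

Next come the distances, and you should take the breaking bond on its own. The optimised structures have O5-C2 at 1.41 Å at the reactant end of the path and O5-C2 at 1.84 Å at the transition state. The forecast of 1.85 Å for O5-C2 came out 0.01 Å too long, which counts as a hit. For the forming bond, the path gives N9-C2 at 1.43 Å at the product end of the path and N9-C2 at 1.95 Å at the transition state. The forecast of 1.95 Å for N9-C2 came out exactly right, which counts as a hit.

What carries the molecule across the saddle point? The structure there has a single imaginary frequency of 337i cm-1. O5-C2 makes up 66% of the stretching of the two forming and breaking bonds in the imaginary mode, and N9-C2 makes up 34% of the stretching of the two forming and breaking bonds in the imaginary mode.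

Now look at the bonding itself. By bond order is meant the Wiberg bond order in the IAO basis, by charge the IAO charge, at B3LYP-D3(BJ)/def2-SVP. The saddle point has an N9-C2 bond order of 0.38 at the transition state and an O5-C2 bond order of 0.41. Around C3 you find a C3-O5 bond order of 1.40 and a C3-N9 bond order of 1.50.

Set each charge beside its starting value. The migrating carbon has C2 with a charge of 0.53 e at the reactant end of the path and C2 with a charge of 0.51 e at the transition state. The oxygen it leaves has O5 with a charge of -0.31 e at the reactant end of the path and O5 with a charge of -0.41 e at the transition state. The nitrogen it joins has N9 with a charge of -0.32 e at the reactant end of the path and N9 with a charge of -0.29 e at the transition state.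

Where on the path does the saddle point stand? N9-C2 has covered 37% of the way to its product bond order, and O5-C2 has covered 56% of the way to its product bond order. The two forming and breaking bonds have made 47% of their change in bond order on average. The blind forecast that the transition state would be central holds: this is a central transition state.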